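Methoxycarbonyl member: `[CH:6]#[N+:2][NH-:9].COC(=O)[CH:7]=[C:3](C)C>>COC(=O)[C@@H:7]1[NH:9][N:2]=[CH:6][C:3]1(C)C`. Cyano member: `[CH:6]#[N+:2][NH-:9].C[C:3](C)=[CH:7]C#N>>C[C:3]1(C)[CH:6]=[N:2][NH:9][C@@H:7]1C#N`. Taken from left to right as drawn, the one reaction is a 1,3-dipolar cycloaddition of a nitrile imine to an alkene and so is the other.

Same in both reactions: the left-hand side holds the same nitrile imine, with C6 triple-bonded to N2, N2 bonded to N9, a formal positive charge on N2 and a formal negative charge on N9. Beside it stands an alkene with a double bond C3-C7 and two methyl groups on C3. The right-hand side holds one neutral molecule, a ring of five atoms running C3, C6, N2, N9, C7. Two bonds form: C6-C3 and N9-C7. C3-C7 drops to a single bond. C6-N2, triple on the left, is a double bond on the right. No pair of atoms comes apart: what is gone is one of the two bonds between C3 and C7 and one of the three between C6 and N2.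

One group is changed, the one on C7: a methoxycarbonyl group in the methoxycarbonyl member, a cyano group in the cyano member, each bonded to C7 through its own carbon atom. On the left-hand side C7 is the alkene carbon carrying this group and one hydrogen. On the right-hand side C7 is the ring carbon between C3 and N9, carrying the same group. In both members and on both sides, the changed group sits directly on an atom whose bonds change.

For both members the reaction energy is taken between the separate, relaxed molecules of the two sides, right-hand side less left-hand side; the structures of reactants and products were optimised once, in the gas phase, and both media use them; neither the kind of energy nor the level changes: each number is an electronic reaction energy at B3LYP-D3(BJ)/def2-SVP; reaction energies are ranked with their signs, the more negative being the lower, and not ranked at 1.0 kcal/mol or less apart. In the gas phase the reaction energy of the methoxycarbonyl member is -57.1 kcal/mol and that of the cyano member -53.5 kcal/mol: the methoxycarbonyl member is lower in reaction energy by 3.6 kcal/mol. The reaction energies in a conductor-like polarizable continuum model of toluene are -56.3 kcal/mol (the methoxycarbonyl member) and -52.3 kcal/mol (the cyano member): a difference of 4.0 kcal/mol, and the methoxycarbonyl member lies lower. The difference, the cyano member's reaction energy less the methoxycarbonyl member's, is itself a reaction energy: that of a formal exchange, the cyano member's reaction run forwards and the methoxycarbonyl member's run backwards. The methoxycarbonyl member's reaction energy shifts by +0.8 kcal/mol between the gas phase and the conductor-like model of toluene; the cyano member's shifts by +1.2 kcal/mol; the difference was +3.6 kcal/mol and becomes +4.0 kcal/mol: a change of 0.4 kcal/mol. For 149 pairs from 178 reactions of the class, signs aside, the median is 0.7 kcal/mol for a reaction energy's shift and 0.4 kcal/mol for a difference's change, and 0.6 kcal/mol bounds the change in eight pairs out of ten; a lower member is named in the gas phase in 101 pairs; in the conductor-like model of toluene that member stays lower in 92, gives way in none, and the call is too close in 9; this pair is part of that count. For one more pair from the class, take the difference in the conductor-like model of toluene to be its value in the gas phase: within 0.6 kcal/mol of that value eight times out of ten; the lower member stays the lower in 92 of 101 pairs that can be ranked; for a single reaction energy the median shift is 0.7 kcal/mol, above the difference's 0.4 kcal/mol yet under two times that; what is measured is the change of medium, not the error of the continuum model. In this pair the difference changes by 0.4 kcal/mol, within the rule's 0.6 kcal/mol; the methoxycarbonyl member stays the lower member, in the gas phase and in the conductor-like model of toluene.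

How often such an estimate holds was counted on some computed cases of the class; for further cases it may hold less often.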